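`C/[N+:4]([CH2-:2])=[CH:7]\[C:3](C)=O.C1CC1[C:1]#[CH:6]>>C[N:4]1[CH2:2][CH:6]=[C:1](C2CC2)[C@H:7]1[C:3](C)=O`

`C/[N+:4]([CH2-:2])=[CH:7]\[C:3](C)=O.CO[C:1]#[CH:6]>>CO[C:1]1=[CH:6][CH2:2][N:4](C)[C@@H:7]1[C:3](C)=O`

Read from left to right, both reactions drawn here are of one class: each is a 1,3-dipolar cycloaddition of an azomethine ylide to an alkyne.

One change separates the two drawings: C1 of the alkyne carries a cyclopropyl group in the cyclopropyl member and a methoxy group in the methoxy member, the cyclopropyl group attached through a ring carbon, the methoxy group through oxygen. The azomethine ylide is the same molecule in both. N4 has a methyl group, a double bond to C7, a single bond to the methylene carbon C2 and a formal positive charge; C2 has the formal negative charge. C7 has one hydrogen and an acetyl group, with C3 as its carbonyl carbon. The alkyne is terminal: C1 is triple-bonded to C6, and C6 has one hydrogen. In both members two bonds form, C7-C1 and C2-C6, and no bond breaks as drawn. C1-C6 is a triple bond in the alkyne and a double bond in the product; N4-C7 is a double bond in the ylide and a single bond in the product. So the varied group sits directly on a reacting atom: C1, which gains the bond to C7. Each product is a neutral five-membered ring with one nitrogen, running N4, C2, C6, C1, C7 and back to N4. The acetyl group stays on C7, the methyl group on N4, and the varied group on C1.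

The kind of energy and the medium stay the same throughout: electronic energy, in the gas phase; two barriers that lie 1.0 kcal/mol or less apart count as too close to call; the zero of both barriers is the separated molecules; both levels use one set of geometries, optimised at B3LYP-D3(BJ)/def2-SVP.

At M06-2X/def2-TZVP the barrier is 5.8 kcal/mol for the cyclopropyl member and 4.5 kcal/mol for the methoxy member; the gap is 1.3 kcal/mol, and the lower barrier is the methoxy member's.

At ωB97M-V/def2-TZVP one finds a barrier of 5.1 kcal/mol for the cyclopropyl member and of 3.5 kcal/mol for the methoxy member; between the two lies a gap of 1.6 kcal/mol, the methoxy member being the lower.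

From M06-2X/def2-TZVP to ωB97M-V/def2-TZVP the cyclopropyl member's barrier moves by -0.7 kcal/mol and the methoxy member's by -1.0 kcal/mol; the gap, the methoxy member's barrier less the cyclopropyl member's, goes from -1.3 kcal/mol to -1.6 kcal/mol: a move of 0.3 kcal/mol.

Across 120 counted pairs of 121 reactions in this class, a single barrier moves by a median of 0.7 kcal/mol, the gap of a pair by a median of 0.2 kcal/mol, signs left aside; eight of ten gaps stay within 0.3 kcal/mol; of the 74 pairs whose gap is called at M06-2X/def2-TZVP, the order at ωB97M-V/def2-TZVP is the same in 67, the reverse in none and too close to call in 7; this pair is one of those counted.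

For a further pair of this class, carry the gap over from M06-2X/def2-TZVP to ωB97M-V/def2-TZVP unchanged and allow 0.3 kcal/mol, which covers eight cases of ten; a barrier by itself moves by 0.7 kcal/mol in the median, at least twice as far as a gap (0.2 kcal/mol); the 0.3 kcal/mol comes from the spread of the gaps' moves and says nothing of the error of either level.

The gap of this pair moves by 0.3 kcal/mol, which lies within the 0.3 kcal/mol that covers eight cases of ten; and the order stands: the lower barrier is the methoxy member's at M06-2X/def2-TZVP and at ωB97M-V/def2-TZVP.

How often such an estimate holds was counted on some computed cases of the class; for further cases it may hold less often.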